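What does the transition state of `c1c(C(=O)Nc2ccc(Nc3nc[n:5]c4n(ncc34)C)cc2)occ1.c1(F)ccc(cc1)[CH2:8][Br:9]>>n1c(Nc2ccc(NC(=O)c3occc3)cc2)c2cnn(C)c2[n+:5]([CH2:8]c2ccc(F)cc2)c1.[Br-:9]` look like, and how much does it cost?

Let us begin with what the drawing tells us. N5 is a ring nitrogen of the substrate and carries no substituent. One of its neighbours is a ring carbon bearing a single hydrogen. The other is a fusion carbon, which is also bonded to the nitrogen with the methyl group. C8 is a methylene carbon that carries Br9 and a benzene ring with fluorine in the para position. So two bonds have to change: N5-C8 forms and C8-Br9 breaks. In the product, N5 carries a formal positive charge and bromide is a separate anion.

The step is a halide displacement at carbon by the ring nitrogen of a pyridine-type heteroarene.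

Now, what could one foresee from the structures alone? The forecaster reasoned that the ring nitrogen would be a weak nucleophile because of the second ring nitrogen and the electron-poor fused system. The forecaster thought the anilino group and the fused pyrazole would push electron density back in. The benzylic position should help as well. The forecaster reasoned that the charges of the new ion pair would have to be paid for by attraction within the pair. Bringing two molecules together should also cost free energy. The forecaster thought the nearby methyl group would raise the barrier and keep the forming bond somewhat long. The carbon-bromine bond should be strongly stretched to allow the ionic separation.

Now for the geometry. Two yardsticks help here: the calculation finds a C8-Br9 length of 1.96 Å at the path's reactant end and N5-C8 measuring 1.49 Å at the path's product end. The saddle point shows lengths of 1.94 Å for N5-C8 and 2.61 Å for C8-Br9 in the transition structure. As to the forming bond, the guess of 2.05 Å for N5-C8 lay 0.11 Å too long. The forecast of 2.55 Å for C8-Br9 came out 0.06 Å too short.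

Lengths are one measure of the bonding, and bond orders are another. Charges and Wiberg bond orders stem from GFN2-xTB. The optimised structure has a bond order of 0.37 for N5-C8 in the transition structure and a bond order of 0.42 for C8-Br9.

Which partner supplies the electrons? The substrate has given up charge at the transition state, and the fluorobenzyl bromide has taken up charge at the saddle point.

That leaves your question about the cost. Barriers start from the separated molecules, as gas-phase free energy (low modes treated after Grimme, 1 atm and 298 K), unless noted. The source of energies and geometries is a neural network potential, OrbMol v2. For this step the calculation arrives at a 41.3 kcal/mol barrier. The blind forecast of 33.0 kcal/mol for the barrier was 8.3 kcal/mol too low. The barrier belongs to one initial conformer. The potential imitates ωB97M-V with def2-TZVPD.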